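Look at the two partners as drawn, `CC(=O)/[CH:9]=[N+:2](\C)[CH2-:3]` and `C/[CH:1]=[CH:7]\OC(F)(F)F`. One partner has an acetyl group on C9, and C9 stands double-bonded to N2. N2 bears a methyl group and the formal positive charge, and its other carbon neighbour, C3, is a methylene end with the formal negative charge. The other partner has a methyl group on C1 and a trifluoromethoxy group on C7, and these two carbons share a double bond. What do they make together? Here is the whole step: `CC(=O)/[CH:9]=[N+:2](\C)[CH2-:3].C/[CH:1]=[CH:7]\OC(F)(F)F>>CC(=O)[C@H:9]1[N:2](C)[CH2:3][C@@H:7](OC(F)(F)F)[C@H:1]1C`. The step drawn here, read from left to right, is a 1,3-dipolar cycloaddition of an azomethine ylide to an alkene. You can read the changes straight off the drawing: C9-C1 forms, C3-C7 forms, and C1-C7 and N2-C9 each drop to a single bond. The product is a five-membered ring with one nitrogen in it. The transition state on this path is endo, with the acetyl carbonyl group s-cis to the reacting N2-C9 double bond.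

Before any number, what would you expect from these structures? The forecaster reasoned that the acetyl group would spread the ylide charge and lower its energy. It thought the trifluoromethoxy group only a weak donor. It expected no strong frontier-orbital bias in either direction. The forecaster concluded that a real barrier would remain. For the whole step, the forecaster reasoned that two pi bonds would give way to two sigma bonds and that a zwitterionic ylide would end as a neutral saturated ring. It expected a strongly downhill step, with the lost conjugation of the acetyl group taking back only part of that.

So how high is the climb? Fix your terms now: unless something else is named, an energy here is an electronic energy at ωB97M-V/def2-TZVP on geometries from B3LYP-D3(BJ)/def2-SVP in the gas phase and a barrier is counted from the separated molecules. The calculation gives a barrier that comes to 6.1 kcal/mol in electronic energy above the separated molecules at ωB97M-V/def2-TZVP//B3LYP-D3(BJ)/def2-SVP in the gas phase. The blind forecast of 13.0 kcal/mol for the barrier in electronic energy above the separated molecules at ωB97M-V/def2-TZVP//B3LYP-D3(BJ)/def2-SVP in the gas phase was 6.9 kcal/mol too high.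

Is that the barrier, then? It is one way of quoting it, so walk through the kinds of energy one at a time. With zero-point energy you arrive at a barrier that comes to 7.3 kcal/mol in electronic energy with zero-point energy above the separated molecules at ωB97M-V/def2-TZVP//B3LYP-D3(BJ)/def2-SVP in the gas phase. Enthalpy comes next, with a barrier that comes to 6.9 kcal/mol in enthalpy above the separated molecules at ωB97M-V/def2-TZVP//B3LYP-D3(BJ)/def2-SVP in the gas phase. Harmonic free energy brings a barrier that comes to 20.5 kcal/mol in free energy (harmonic, 1 atm) above the separated molecules at ωB97M-V/def2-TZVP//B3LYP-D3(BJ)/def2-SVP in the gas phase.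

What about the soft vibrations? The treatment of low modes after Grimme gives each vibration an entropy between that of a harmonic oscillator and that of a free rotor, closer to the rotor the softer the vibration, while zero-point energy and enthalpy stay harmonic. Under that treatment the computed value is a barrier that comes to 21.3 kcal/mol in free energy (low modes after Grimme, 1 atm) above the separated molecules at ωB97M-V/def2-TZVP//B3LYP-D3(BJ)/def2-SVP in the gas phase. And the standard state? The harmonic treatment then offers a barrier that comes to 18.6 kcal/mol in free energy (harmonic, 1 M) above the separated molecules at ωB97M-V/def2-TZVP//B3LYP-D3(BJ)/def2-SVP in the gas phase. The Grimme treatment offers a barrier that comes to 19.4 kcal/mol in free energy (low modes after Grimme, 1 M) above the separated molecules at ωB97M-V/def2-TZVP//B3LYP-D3(BJ)/def2-SVP in the gas phase.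

Now keep the geometries and change the method. One set of structures, the saddle point and the minima on both sides as optimised at B3LYP-D3(BJ)/def2-SVP, gives a barrier in electronic energy above the separated molecules in the gas phase of 2.3 kcal/mol at B3LYP-D3(BJ)/def2-SVP, 12.4 kcal/mol at B3LYP/6-31G(d), 6.5 kcal/mol at B3LYP-D3(BJ)/def2-TZVP, 4.2 kcal/mol at M06-2X/6-311+G(d,p) and 6.1 kcal/mol at ωB97M-V/def2-TZVP. Take the changes from the geometry's own level one at a time. To begin with, in electronic energy in the gas phase, the change from B3LYP-D3(BJ)/def2-SVP to B3LYP/6-31G(d)//B3LYP-D3(BJ)/def2-SVP raises the barrier, counted from the separated molecules, by 10.1 kcal/mol. Then, in electronic energy in the gas phase, the change from B3LYP-D3(BJ)/def2-SVP to B3LYP-D3(BJ)/def2-TZVP//B3LYP-D3(BJ)/def2-SVP raises the barrier, counted from the separated molecules, by 4.2 kcal/mol. And in electronic energy in the gas phase, the change from B3LYP-D3(BJ)/def2-SVP to M06-2X/6-311+G(d,p)//B3LYP-D3(BJ)/def2-SVP raises the barrier, counted from the separated molecules, by 1.9 kcal/mol.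

Where does the step lead? The path ends with a reaction energy of -45.7 kcal/mol in electronic energy between the minima at the two ends of the path at ωB97M-V/def2-TZVP//B3LYP-D3(BJ)/def2-SVP in the gas phase. The same path shows a reaction energy of -36.1 kcal/mol in electronic energy between the minima at the two ends of the path at B3LYP-D3(BJ)/def2-SVP in the gas phase. The separate molecules show a reaction energy of -61.3 kcal/mol in electronic energy between the separate, relaxed molecules of the two sides at ωB97M-V/def2-TZVP//B3LYP-D3(BJ)/def2-SVP in the gas phase. The blind forecast of -45.0 kcal/mol for the reaction energy in electronic energy between the separate, relaxed molecules of the two sides at ωB97M-V/def2-TZVP//B3LYP-D3(BJ)/def2-SVP in the gas phase was 16.3 kcal/mol too high.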